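`C[NH:7][CH2:5]/[N:9]=[CH:8]\N`

Note to self, one shift across an imine. N7 carries a methyl group and a hydrogen, and it sits on the saturated carbon C5. C5 also holds N9, and N9 is double-bonded to C8, which bears a primary amino group and a hydrogen. The reaction as drawn is `C[NH:7][CH2:5]/[N:9]=[CH:8]\N>>C[NH:7][C@@H:8](N)[N:9]=[CH2:5]`. So N7-C8 forms and C5-N7 breaks. C8-N9 drops to a single bond and C5-N9 rises to a double bond, which leaves a methylene end at C5. The reacting atoms N7, C5, N9 and C8 form a ring of four atoms at the transition state.

From the structures one would expect a costly shift through that four-atom geometry. The forecaster reasoned that the lone pair of N7 would attack C8 and that the lone pair of N9 would then push C5 out. That addition character should ease the usual penalty of a four-center process. The amino group on C8 should make that carbon less electrophilic and add to the cost of the attack. The forecaster argued that the product would lose the amidine conjugation of the reactant, and it expected an uphill step with a late transition state. The forecaster expected N7-C8 to run ahead of C5-N7, since the leaving carbon should be released only once the new bond is substantially made. The path would then run in two stages, an addition-like phase and then a cleavage phase.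

Now the calculation. The level is B3LYP-D3(BJ)/def2-SVP in the gas phase and the energies are given in electronic energy, unless something else is named; a barrier is counted from the minimum at the reactant end of the path. Bond orders are Wiberg bond orders in the IAO basis.

The bonds to watch on the climb are N7-C8 and C5-N7. At 24% of the stretch of the path in which the bonds change the electronic energy at B3LYP-D3(BJ)/def2-SVP in the gas phase is 60.8 kcal/mol above the minimum at the reactant end of the path, with N7-C8 at 1.91 Å (bond order 0.42), C5-N7 at 1.53 Å (0.91).

Where does the transition state lie? The transition state lies at 61% of the stretch of the path in which the bonds change. The blind forecast that the transition state would be late does not hold: judged by how far the bond changes have come, the transition state is central.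

How high is that saddle? The calculation gives a barrier in electronic energy above the minimum at the reactant end of the path at B3LYP-D3(BJ)/def2-SVP in the gas phase that comes to 67.4 kcal/mol. Beside it stands a barrier in electronic energy above the minimum at the reactant end of the path at ωB97M-V/def2-TZVP//B3LYP-D3(BJ)/def2-SVP in the gas phase that comes to 64.2 kcal/mol. The blind forecast of 35.0 kcal/mol for the barrier in electronic energy above the minimum at the reactant end of the path at B3LYP-D3(BJ)/def2-SVP in the gas phase lies 32.4 kcal/mol under the calculated value.

Do N7-C8 and C5-N7 change together or one after the other? The blind forecast that N7-C8 would change before C5-N7 along the path holds: along the path C5-N7 lags behind N7-C8. N7-C8 is half changed at 30% of the stretch of the path in which the bonds change, and C5-N7 is half changed at 68% of that stretch.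

Next, the shape of the whole path. The blind forecast that the path would run in two stages does not hold: the path runs in one stage.

Now the same two bonds beyond the saddle, C5-N7 and N7-C8. At 76% of the stretch of the path in which the bonds change the electronic energy at B3LYP-D3(BJ)/def2-SVP in the gas phase is 62.5 kcal/mol above the minimum at the reactant end of the path, with N7-C8 at 1.58 Å (bond order 0.86), C5-N7 at 1.98 Å (0.34). The point at 76% of that stretch is not the path's end: its energy stands 48.7 kcal/mol above the minimum at the product end of the path. The step carries a 13.8 kcal/mol reaction energy in electronic energy between the minima at the two ends of the path at B3LYP-D3(BJ)/def2-SVP in the gas phase.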